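Which bonds change in the step `CC[C:7]([CH2:5][CH2:4][CH:2]=[CH2:8])=[CH2:6]>>CC[C:7](=[CH2:5])[CH2:6][CH2:8][CH:2]=[CH2:4]`, and how high is its barrier?

C8-C6 has to form and C4-C5 has to break. To see what these two bonds mean for the molecule, read the reactant `C=CCCC(=C)CC` along its chain. C6 is a methylene end, double-bonded to C7. C7 carries the ethyl group and is joined to C5, C5 is joined to C4, and C4 is joined to C2. C2 carries one hydrogen and is double-bonded to C8, the second methylene end. The chain therefore has six carbons, with a double bond at each end and the two methylene carbons C5 and C4 in the middle. The bond to be broken, C4-C5, is the one between those two middle carbons, and the bond to be made joins the two ends of the chain, C6 and C8.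

The double bonds have to change places as well. C2-C4 rises to a double bond and C5-C7 rises to a double bond, while C8-C2 drops to a single bond and C7-C6 drops to a single bond. The ethyl group on C7 takes part in none of these changes, and neither side of the reaction bears a formal charge.

Now read the product, `C=CCCC(=C)CC`. It is the same compound as the reactant, with the labels in new positions: C5 is now the methylene end on C7, C4 is the methylene end on C2, and C6 and C8 are the two middle carbons of the chain.

All of this is one step. At its saddle point the reacting atoms form a ring of six atoms, C6, C7, C5, C4, C2 and C8, and the shape of that ring is a boat. What is left to answer is the height of the barrier at this saddle point.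

Energies are electronic, at B3LYP-D3(BJ)/def2-SVP; the barrier is counted from the minimum at the reactant end of the path; each number in a solvent rests on single points at the gas-phase geometries and is set against the gas phase; 0.5 kcal/mol or less counts as about the same. The calculation finds a barrier of 38.5 kcal/mol in the gas phase. In the conductor-like model acetonitrile leaves the barrier unchanged to the tenth of a kcal/mol and toluene leaves it unchanged to the tenth of a kcal/mol: both count as about the same as in the gas phase. In SMD acetonitrile lowers the barrier by 0.2 kcal/mol and toluene lowers it by 0.1 kcal/mol: both count as about the same as in the gas phase. The conductor-like model and SMD lie within 0.5 kcal/mol of each other in the barrier, for each solvent. The charges are IAO charges. The labelled atoms are the six carbons of the chain as drawn, C2, C4, C5, C6, C7 and C8: C8-C6 forms, C4-C5 breaks, C2-C4 and C5-C7 rise to double bonds, and C8-C2 and C7-C6 drop to single bonds. The labelled atoms bear about as much charge, whatever its sign, at the transition state as at the reactant end of the path. Of every 100 steps computed alike whose labelled atoms bear about as much charge, signs aside, at the transition state, acetonitrile in the conductor-like model lowers the barrier in 54, leaves it about the same in 33 and raises it in 13: this step is one of the 33 with about the same barrier; in SMD acetonitrile leaves this step's barrier about the same.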